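Which bonds have to change in `CC(C)(C)[S@@H+:2][Si-:7](C)C>>CC(C)(C)[S:2][SiH:7](C)C`?

Si7-H2 has to be made and S2-H2 has to be broken. As drawn, from left to right, this step is a shift of a hydrogen from sulfur to silicon in the Lewis adduct of a silylene with a single thiol molecule, the second half of the insertion into the S-H bond, computed in the gas phase. On the left stands the adduct, a neutral molecule overall that carries two formal charges. S2 has a formal positive charge and three neighbours: the central carbon of the tert-butyl group, H2 and Si7. Si7 has a formal negative charge and three neighbours of its own: S2 and the two methyl groups. On the right stands a molecule with no formal charges. S2 there has two neighbours, the tert-butyl carbon and Si7. Si7 has four: S2, the former H2 and the two methyl carbons. H2 passes from S2 to Si7.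

The geometries come from B3LYP-D3(BJ)/def2-SVP and stay the same at both levels; electronic energies in the gas phase are used throughout; by reaction energy is meant the difference between the reactant and the product, each at its lowest located minimum. For this step the calculation gives a reaction energy of -50.2 kcal/mol at B3LYP-D3(BJ)/def2-SVP and of -52.8 kcal/mol at ωB97M-V/def2-TZVP: the reaction energy shifts by -2.6 kcal/mol. For this class (141 counted steps), the median shift is -1.7 kcal/mol, with eight of ten between -2.5 kcal/mol and -0.9 kcal/mol; among those counted, this step lies under that span. As to a further step of the class, take 1.7 kcal/mol off the value at B3LYP-D3(BJ)/def2-SVP, and the result estimates that step's reaction energy at ωB97M-V/def2-TZVP, give or take 0.8 kcal/mol, that span's farthest reach from its median; it is the shift's spread that the margin measures: how near either level comes to the true value is another matter. Applied to this step, the rule turns -50.2 kcal/mol into -51.9 kcal/mol (less 1.7 kcal/mol), against -52.8 kcal/mol at ωB97M-V/def2-TZVP; the difference, 0.9 kcal/mol, is outside the margin; the rule aside, 2.6 kcal/mol separates the value at B3LYP-D3(BJ)/def2-SVP from the value at ωB97M-V/def2-TZVP.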